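How high is the barrier of the step `CC[C:6](C)=[N+:4]=[N-:1].c1ccc(C[C:2]#[CH:7])nc1>>CC[C@@:6]1(C)[N:4]=[N:1][C:2](Cc2ccccn2)=[CH:7]1`, how long are its two forming bonds at the transition state, and where on the path does that transition state stand?

The forecaster could see the structures and the bonds that change, but it could see no number from the calculation. As drawn, from left to right, this step is a 1,3-dipolar cycloaddition of a diazo compound to an alkyne. Partner A is `CC[C:6](C)=[N+:4]=[N-:1]`, which bears N1, N4 and C6, and partner B is `[CH:7]#[C:2]Cc1ccccn1`, which bears C2 and C7.

The drawn structures settle the connections. C6 carries a methyl and an ethyl group and is joined to N4, which is joined to the terminal nitrogen N1. C7 is the terminal alkyne carbon and holds one hydrogen, while C2 carries a methylene group attached to a pyridine ring. Two bonds form, C6-C7 and N1-C2, and a ring of five atoms closes. As drawn, C6-N4 drops to a single bond and C7-C2 goes from a triple to a double bond.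

The forecaster reasoned that the two alkyl groups on C6 would push electron density into the diazo unit. It reasoned that partner A would then attack as the nucleophile and that partner B would be a reluctant electrophile. The carbon end C6 should therefore lead the attack on the terminal carbon C7, and the nitrogen end N1 should trail in reaching C2. The forecaster expected C6-C7 to be the shorter of the two distances and N1-C2 to be still stretched.

On the height of the barrier, the forecaster judged that an alkyne with no strongly withdrawing group would add slowly and that building the quaternary carbon C6 would add cost. It reasoned that the push from the alkyl groups would keep the barrier in check. The forecaster argued that turning a triple bond and the diazo unit into two new single bonds should release much energy, so the transition state should come early, with both new bonds still long.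

Turning to the calculation, the path has a single stage. The optimised saddle point has C6-C7 at 2.23 Å at the transition state. The forecast of 2.22 Å for C6-C7 proved 0.01 Å too short, which counts as a hit. In the same structure the calculation places N1-C2 at 2.39 Å. The forecast of 2.55 Å for N1-C2 proved 0.16 Å too long. For scale, the finished ring has C6-C7 at 1.50 Å at the product end of the path and N1-C2 at 1.44 Å.

How far have the bonds come at that point? The charges are IAO charges and the bond orders are of Wiberg's kind, in the IAO basis, at B3LYP-D3(BJ)/def2-SVP. The new bonds appear as C6-C7 with a bond order of 0.29 at the transition state and N1-C2 with a bond order of 0.22. The old bonds of the two partners appear as C6-N4 with a bond order of 1.29, C7-C2 with a bond order of 2.57 and N4-N1 with a bond order of 2.27. On the scale of the whole change, C6-C7 stands at 29% of its change in bond order, and N1-C2 stands at 20% of its change in bond order. The calculation also assigns a synchronicity of 0.83 at the transition state. On average the two forming bonds stand at 25% of their change in bond order at the transition state. The blind forecast that the transition state would be early holds: this is an early transition state.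

Charge passes between the partners as well: partner A has given up 0.12 e of charge at the transition state, and partner B has taken up 0.12 e of charge at the transition state. Partner A and partner B meet with the HOMO of partner A at -5.3 eV at B3LYP-D3(BJ)/def2-SVP and the LUMO of partner B at -0.9 eV at B3LYP-D3(BJ)/def2-SVP. The gap from the HOMO of partner A to the LUMO of partner B at B3LYP-D3(BJ)/def2-SVP, 4.4 eV, is smaller than the gap from the HOMO of partner B to the LUMO of partner A at B3LYP-D3(BJ)/def2-SVP, 6.0 eV.

That leaves the energies. Unless something else is named, an energy here is an electronic energy at ωB97M-V/def2-TZVP on geometries from B3LYP-D3(BJ)/def2-SVP in the gas phase and a barrier is counted from the separated molecules. For the step as a whole, the calculation has a reaction energy that comes to -61.2 kcal/mol in electronic energy between the separate, relaxed molecules of the two sides at ωB97M-V/def2-TZVP//B3LYP-D3(BJ)/def2-SVP in the gas phase. On the way to the saddle point, both partners must change shape. The electronic distortion energy of partner B at B3LYP-D3(BJ)/def2-SVP in the gas phase, 8.2 kcal/mol, is smaller than that of partner A, 14.7 kcal/mol. Split by partner, the 14.7 kcal/mol of electronic energy to distort partner A, the 8.2 kcal/mol of electronic energy to distort partner B and the electronic interaction energy of -14.3 kcal/mol between them add up to the barrier of 8.6 kcal/mol in electronic energy above the separated molecules at B3LYP-D3(BJ)/def2-SVP in the gas phase. The answer to the first part of the question is a barrier of 11.6 kcal/mol in electronic energy above the separated molecules at ωB97M-V/def2-TZVP//B3LYP-D3(BJ)/def2-SVP in the gas phase. The blind forecast of 18.0 kcal/mol for the barrier in electronic energy above the separated molecules at ωB97M-V/def2-TZVP//B3LYP-D3(BJ)/def2-SVP in the gas phase proved 6.4 kcal/mol too high.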